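Two new bonds have to be made between the diene `C/[CH:4]=[CH:6]/[CH:2]=[CH2:8]` and the aldehyde `C1CC1[CH:1]=[O:9]`, and the atom labels show where the choice lies. C4 and C8 are the ends of the diene, with the methyl group on C4. C1 and O9 are the two atoms of the carbonyl group, with the cyclopropyl ring on C1.

Some changes are common to every route: C1-O9 drops to a single bond, C4-C6 drops to a single bond, C2-C8 drops to a single bond, and C6-C2 rises to a double bond. The fork lies in the pairing of the ends. On the ortho paths, C4-C1 forms and C8-O9 forms. The product ring then holds C4 and C1 as neighbours, and O9 is bound to C8 and C1. On the meta paths, C8-C1 forms and C4-O9 forms, and O9 stands in the ring between C4 and C1. C2 and C6 lie in the ring on either pairing.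

Each pairing comes under two names, endo and exo, and the reacting atoms form a ring of six atoms at every transition state. The two products of one pairing differ in relative configuration at C4 and C1. The endo ortho path leads to `C[C@@H]1C=CCO[C@@H]1C1CC1`, the exo meta path to `C[C@H]1C=CC[C@H](C2CC2)O1`, the endo meta path to `C[C@H]1C=CC[C@@H](C2CC2)O1` and the exo ortho path to `C[C@H]1C=CCO[C@@H]1C1CC1`.

Two questions are open. How far have the new bonds come at each transition state? And which barrier belongs to which combination of pairing and name?

Progress is counted here in bond order, and the bond orders are of Wiberg's kind, in the IAO basis, at B3LYP-D3(BJ)/def2-SVP. Taking the paths in turn, the optimised structures have C4-C1 at 2.07 Å and C8-O9 at 1.97 Å at the transition state of the endo ortho path. In bond order, C4-C1 has made 47% of its change in bond order, and C8-O9 has made 41% of its change in bond order. Next comes C8-C1 at 2.04 Å and C4-O9 at 2.03 Å at the transition state of the exo meta path. Here C8-C1 has made 48% of its change in bond order, while C4-O9 has made 36% of its change in bond order. Then comes C8-C1 at 2.01 Å and C4-O9 at 2.04 Å at the transition state of the endo meta path. In this structure C8-C1 has made 49% of its change in bond order, while C4-O9 has made 36% of its change in bond order. The remaining path has C4-C1 at 2.10 Å and C8-O9 at 1.95 Å at the transition state of the exo ortho path. Here C4-C1 has made 45% of its change in bond order, and C8-O9 has made 42% of its change in bond order. As for the position of the saddle point, the transition state is central in all four paths.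

The energies come next. Unless something else is named, an energy here is an electronic energy at ωB97M-V/def2-TZVP on geometries from B3LYP-D3(BJ)/def2-SVP in the gas phase, and a barrier is counted from the separated molecules. On one common scale, in rising order of the barrier in electronic energy above the separated molecules at ωB97M-V/def2-TZVP//B3LYP-D3(BJ)/def2-SVP in the gas phase: the endo meta path, 25.7 kcal/mol; the exo meta path, 26.8 kcal/mol; the endo ortho path, 28.3 kcal/mol; the exo ortho path, 29.9 kcal/mol.

Two of these paths share the meta pairing and differ by name alone, endo against exo. For that pair, the endo meta path is favoured over the exo meta path, of the paths computed. In the calculation, the barrier in electronic energy above the separated molecules at ωB97M-V/def2-TZVP//B3LYP-D3(BJ)/def2-SVP in the gas phase of the endo meta path lies 1.1 kcal/mol below that of the exo meta path. The two endo paths differ in their pairing alone. Between them, the barrier in electronic energy above the separated molecules at ωB97M-V/def2-TZVP//B3LYP-D3(BJ)/def2-SVP in the gas phase of the endo meta path lies 2.6 kcal/mol below that of the endo ortho path. Across the series, the spread comes to a range of 4.2 kcal/mol between the lowest and the highest value of the barrier in electronic energy above the separated molecules at ωB97M-V/def2-TZVP//B3LYP-D3(BJ)/def2-SVP in the gas phase in the series.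

Now the reaction energies. In the calculation, in rising order of the reaction energy in electronic energy between the separate, relaxed molecules of the two sides at ωB97M-V/def2-TZVP//B3LYP-D3(BJ)/def2-SVP in the gas phase: the endo meta path, -25.5 kcal/mol; the exo meta path, -24.3 kcal/mol; the exo ortho path, -22.5 kcal/mol, and the endo ortho path, -22.2 kcal/mol, about the same. Does the reaction energy go along with the barrier here?

Among the four paths, in every pair that differs in both, the lower barrier in electronic energy above the separated molecules at ωB97M-V/def2-TZVP//B3LYP-D3(BJ)/def2-SVP in the gas phase goes with the lower reaction energy between the separate, relaxed molecules of the two sides; in one further pair the barrier differs though the reaction energy does not.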